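`N=[C:3]=[C:5]([C:8](N)=O)[NH2:1]`

Start with what sits on the reacting carbons. C5 carries an amino group through N1 and a primary carboxamide group through C8, and it is doubly bonded to C3. C3 has just two neighbours, C5 and an imine nitrogen bearing one hydrogen, and it is doubly bonded to both, so the starting material is a ketenimine. The reaction as drawn is `N=[C:3]=[C:5]([C:8](N)=O)[NH2:1]>>[H]/N=[C:3](\[C:8](N)=O)[C-:5]=[NH2+:1]`. A class means here the same pattern of bonds that form, break or change their order, between the same elements; its members are steps of two public data sets, computed anew.

The four labelled atoms are N1, C3, C5 and C8, and C5 stands in three of the four bonds that change. The carboxamide group is what shifts: its carbon, C8, starts on C5 and ends on the adjacent carbon, C3. C8-C5 breaks and C8-C3 forms. The carbonyl oxygen and the amide nitrogen stay on C8, and their bonds to it are absent from the list of changes. At the saddle point C3, C5 and C8 form a three-membered ring, and C5-N1 lies outside that ring. In the same step C5-N1 rises to a double bond and C5-C3 drops to a single bond.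

In the product, C3 bears the carboxamide group, the imine nitrogen and C5. C5 has two neighbours, C3 and N1, and is drawn with a formal negative charge. N1 keeps its two hydrogens and is drawn with a formal positive charge.

Both barriers are electronic energies in the gas phase, counted from the minimum at the reactant end of the path, on geometries from B3LYP-D3(BJ)/def2-SVP. At B3LYP/def2-SVP this step's barrier is 52.7 kcal/mol, at B3LYP-D3(BJ)/def2-SVP 52.2 kcal/mol: a move by -0.5 kcal/mol. The class's own record, 116 steps computed alike: a median move of -0.1 kcal/mol, eight of ten from -0.6 kcal/mol to +0.3 kcal/mol: this step lies inside that span. The class's median move, -0.1 kcal/mol, is small: what counts on a next step of this class computed alike is the allowance: the barrier at B3LYP/def2-SVP with the median added came within 0.5 kcal/mol of the barrier at B3LYP-D3(BJ)/def2-SVP in eight of ten or more of these steps. For this step the sum is 52.6 kcal/mol and the barrier at B3LYP-D3(BJ)/def2-SVP 52.2 kcal/mol: 0.4 kcal/mol apart, within the allowance; without the median added the miss is 0.5 kcal/mol; this step is one of the 116 steps counted.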